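The reactant `O=C(C[CH:7]=O)[C:8](O)=[O:1]` carries three carbonyl groups on a four-carbon chain. C7 is the aldehyde carbon and bears H7. A methylene group joins it to a ketone carbon, and that ketone carbon is bonded to C8, the carbon of the carboxylic acid group. C8 bears a hydroxyl group and is drawn with a double bond to O1.

Which bonds have to change to reach the product `O=C1C[C:7](=O)[O:1][CH:8]1O`? The bond C7-H7 breaks. The bond C8-H7 forms, which puts the hydrogen on the former acid carbon. The bond C7-O1 forms and closes a ring of five atoms, made up of O1, C8, the ketone carbon, the methylene carbon and C7. The bond C8-O1 drops to a single bond. In the product C7 keeps its own carbonyl oxygen, and C8 holds the hydroxyl group, the former H7 and the ring oxygen O1. The four reacting atoms C7, H7, C8 and O1 form a ring of four atoms at the saddle point.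

What would one expect from the structures alone? The forecaster pictured a hydride shift from the aldehyde carbon to the acid carbon, coupled to attack of the carboxyl oxygen on the aldehyde carbon. The forecaster reasoned that the four-centre arrangement would give the migrating hydrogen poor overlap. It reasoned that the acid carbonyl should be a weak acceptor of hydride, because the hydroxyl lone pair would feed into it. The forecaster thought that the neighbouring ketone would make the aldehyde carbon a reluctant donor. With no acid, base or metal to polarise either carbonyl, the forecaster expected a costly step. It expected the hydrogen migration to be the more developed event at the saddle point, with the breaking bond to hydrogen stretched and the new carbon-oxygen bond only beginning.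

How long are the changing bonds at the saddle point? The calculation gives C8-H7 at 1.32 Å and C7-O1 at 2.06 Å and C7-H7 at 1.62 Å at the transition state. On the breaking bond to hydrogen: the forecast of 1.33 Å for C7-H7 was 0.29 Å too short. On the ring-closing bond: the forecast of 1.95 Å for C7-O1 was 0.11 Å too short, which counts as a hit.

How far has each bond come? For what follows, the bond orders are of Wiberg's kind, in the IAO basis and the charges are IAO charges, at B3LYP-D3(BJ)/def2-SVP on the data set's geometries. The calculation gives a C7-H7 bond order of 0.26 at the transition state and a C7-O1 bond order of 0.31. As shares of the whole change: C7-H7 stands at 72% of its change in bond order, and C7-O1 stands at 29% of its change in bond order. On these two bonds: the blind forecast that C7-H7 would be further along than C7-O1 at the transition state holds: C7-H7 is further along than C7-O1 at the transition state. For the new bond to hydrogen, C8-H7 stands at 58% of its change in bond order at the transition state. The carboxyl double bond shows a C8-O1 bond order of 1.24.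

Where does the saddle point stand between the two sides? Over the whole set, the three forming and breaking bonds have made 53% of their change in bond order on average, and this is a central transition state.

Does the migrating hydrogen carry charge? The calculation gives a charge of 0.01 e on H7 at the transition state, next to a charge of 0.45 e on C7 and a charge of -0.57 e on O1.

How high is the barrier? A word on conventions: energies are given in electronic energy at B3LYP-D3/TZVP in the gas phase, unless something else is named, and a barrier is counted from the reactant as the data set optimised it on its own. Bond orders and charges are ours, at B3LYP-D3(BJ)/def2-SVP on the geometries of the RGD1 data set; the energies are that set's own, at B3LYP-D3/TZVP; the set assigned the saddle point to this reaction with a trained classifier, and it reports no path followed from it at a DFT level. The calculation gives a barrier in electronic energy at B3LYP-D3/TZVP in the gas phase (above the reactant as the data set optimised it on its own) that comes to 64.2 kcal/mol. On the height of the barrier: the blind forecast of 38.0 kcal/mol for the barrier in electronic energy at B3LYP-D3/TZVP in the gas phase (above the reactant as the data set optimised it on its own) was 26.2 kcal/mol too low.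

How do the two sides compare? The calculation gives a reaction energy of -1.1 kcal/mol in electronic energy at B3LYP-D3/TZVP in the gas phase (between the molecules of the two sides, each as the data set optimised it on its own). For the way back it gives a reverse barrier of 65.3 kcal/mol in electronic energy at B3LYP-D3/TZVP in the gas phase (above the product as the data set optimised it on its own).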